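`C[C:6]1(C)[CH:2]=[CH:9][C:1](C2OCCO2)=[CH:4][S:8]1`

S8-C6 is the bond that has to be broken, and the drawing joins no two atoms that stand apart in the reactant: `C[C:6]1(C)[CH:2]=[CH:9][C:1](C2OCCO2)=[CH:4][S:8]1>>C[C:6](C)=[CH:2]/[CH:9]=[C:1](/C1OCCO1)[CH:4]=[S:8]`. As drawn, from left to right, this step is a six-electron ring opening of a 2H-thiopyran, in which the bond from sulfur to the saturated ring carbon breaks, to an open-chain thiocarbonyl compound with a cis middle double bond. The reactant holds a six-membered ring of five carbon atoms and one sulfur atom, which runs S8, C6, C2, C9, C1, C4 and back to S8. C6 is the saturated ring carbon and bears two methyl groups. The two double bonds of the ring are C2-C9 and C1-C4, and the single bond C9-C1 lies between them. C2, C9 and C4 each bear one hydrogen. C1 bears a dioxolane ring, attached through the carbon that stands between its two oxygen atoms. S8 bears no substituent and is bonded to C6 and C4 alone. In the step S8-C6 breaks. S8-C4 rises to a double bond, C6-C2 rises to a double bond, and C9-C1 rises to a double bond. C2-C9 drops to a single bond, and C1-C4 drops to a single bond. S8 now ends the chain on C4 alone, and C6, at the other end, bears its two methyl groups and the double bond to C2. Both barriers count from the reactant at its lowest located minimum, at B3LYP-D3(BJ)/def2-SVP, with geometries and harmonic frequencies of that level, as an ideal gas at 298.15 K and 1 atm; in this class one molecule passes through the saddle point. Three terms lead from the electronic barrier to the free energy of activation: zero-point energy, thermal enthalpy, and minus the temperature times the entropy, each as a change. A correction of -2.4 kcal/mol leads from this step's barrier of 24.0 kcal/mol in electronic energy to 21.6 kcal/mol in free energy. One molecule keeps its translation and nearly all its rotation: the entropy term alone comes to -0.9 kcal/mol. Counted over 290 of the class's steps, the correction has a median of -1.6 kcal/mol; the middle four fifths reach from -2.0 kcal/mol to -1.2 kcal/mol; the step told here lies under that range. An estimate for a further step of the class: its electronic barrier with 1.6 kcal/mol taken off, give or take 0.4 kcal/mol; at least four counted steps in five bear that out. 24.0 kcal/mol less 1.6 kcal/mol leaves 22.4 kcal/mol; computed: 21.6 kcal/mol; the gap, 0.8 kcal/mol, lies outside the margin. With the geometries unchanged, a better level, ωB97M-V/def2-TZVP, gives this step an electronic barrier of 31.6 kcal/mol.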